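The ring of atoms in which the bonds change, five atoms at the saddle point, is made from the two molecules of `[CH:2]#[N+:6][NH-:3].CC(C)[C:7](C)=[CH2:5]>>CC(C)[C@:7]1(C)[CH:2]=[N:6][NH:3][CH2:5]1`.

The step drawn here, read from left to right, is a 1,3-dipolar cycloaddition of a nitrile imine to an alkene.

What does the nitrile imine contribute? It contributes a chain of three heavy atoms: C2, N6 and N3. C2 carries one hydrogen and a triple bond to N6. N6 carries no hydrogen and a formal positive charge. N3 is joined to N6 by a single bond as drawn, and it carries one hydrogen and a formal negative charge.

What does the alkene contribute? Its double bond joins C5 and C7. C5 is a methylene end with two hydrogens. C7 has no hydrogen; it bears a methyl group and an isopropyl group.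

Which bonds are new? There are two. C2-C7 forms between the carbon end of the chain and the substituted alkene carbon. N3-C5 forms between the nitrogen end of the chain and the methylene end.

What becomes of the bonds already present? C2-N6 drops to a double bond. C7-C5 drops to a single bond. N6-N3 is drawn as a single bond on both sides of the arrow.

What is new in the product? It is a ring that holds the two nitrogens side by side, and its drawing shows no formal charges. C2 bears one hydrogen and a double bond to N6, while N3 bears its hydrogen and a bond to C5. C7 is now a stereocentre, with the methyl group, the isopropyl group, C2 and C5 around it.

In this class two molecules meet at the saddle point; level, geometries and harmonic frequencies: B3LYP-D3(BJ)/def2-SVP, gas phase; both barriers count from the separated molecules.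

Zero-point energy is what a molecule's vibrations keep at absolute zero; a barrier takes in its change from starting point to saddle point.

7.4 kcal/mol in electronic energy, 8.8 kcal/mol with zero-point energy: a correction of +1.4 kcal/mol.

176 reactions of the class are counted: their median correction is +1.4 kcal/mol, and four of five run from +0.8 kcal/mol to +1.6 kcal/mol.

Among these reactions a correction of +1.4 kcal/mol brought the electronic barrier to the one with zero-point energy, within a margin of 0.6 kcal/mol, in at least four cases in five.

Here: 8.8 kcal/mol by the sum, 8.8 kcal/mol by the calculation: 0.0 kcal/mol apart, inside the margin.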